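Notes to self on the fragmentation of `CNC[CH2:2][CH2:8][OH:4]`. Start with what the drawing shows. C8 is the carbinol carbon at the chain end: it carries the hydroxyl oxygen O4, the hydrogen H8 and one further hydrogen, and it is bonded to the methylene carbon C2. C2 in turn leads on to another methylene, then to the nitrogen with its methyl group. The nitrogen is two bonds away from C2 and takes no part in the bonds that change.

The labelled reaction is `CNC[CH2:2][CH2:8][OH:4]>>[H]/[O+:4]=[C-:8]\[H].CNC[CH3:2]`. Three bonds are involved as drawn. C8-C2 breaks. C8-H8 breaks. C2-H8 forms. The three atoms C8, C2 and H8 make up a ring of three atoms at the transition state. The chain piece leaves as `[CH3:2]CNC`, where C2 has become a methyl end. What stays behind is `[H]/[C-:8]=[O+:4]\[H]`: C8 keeps only one hydrogen and O4, drawn with a double bond to oxygen and opposite formal charges on the two atoms.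

What would one expect from the structures alone? The forecaster reasoned from the reverse direction, the insertion of a divalent carbon into a bond between carbon and hydrogen. It pictured the hydrogen crossing first in that reverse sense, with the carbon-carbon bond expected to close only afterwards. Read forward, C8-C2 should therefore lengthen first, and H8 was expected to swing over to C2 only then. The forecaster concluded that the path would effectively run in two stages through a single transition state. On the energy, the forecaster argued that a strong carbon-carbon bond is given up and a high-energy fragment is made, so the step should cost a great deal. The forecaster thought the reverse insertion would have a barrier of its own, so the forward barrier should lie above the reaction energy. From this it inferred that the transition state would be late and product-like.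

Now along the path. Conventions for everything below: the level is B3LYP-D3(BJ)/def2-SVP in the gas phase and the energies are given in electronic energy, unless something else is named; a barrier is counted from the minimum at the reactant end of the path. Also, by bond order is meant the Wiberg bond order in the IAO basis.

Near the start of the stretch, the thing to look at is where H8 stands relative to its two carbons and what the C8-C2 distance is: at 2% of the stretch of the path in which the bonds change the electronic energy at B3LYP-D3(BJ)/def2-SVP in the gas phase is 39.0 kcal/mol above the minimum at the reactant end of the path, with C2-H8 at 2.28 Å (bond order 0.00), C8-H8 at 1.09 Å (0.95), C8-C2 at 2.10 Å (0.83).

Next question: where does the top lie? The calculation gives that the transition state comes at 39% of the stretch of the path in which the bonds change. On its position: the blind forecast that the transition state would be late does not hold: judged by how far the bond changes have come, the transition state is central.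

How high is it? The calculation gives a barrier of 80.9 kcal/mol in electronic energy above the minimum at the reactant end of the path at B3LYP-D3(BJ)/def2-SVP in the gas phase. With the second functional on the same geometry it gives a barrier of 85.8 kcal/mol in electronic energy above the minimum at the reactant end of the path at ωB97M-V/def2-TZVP//B3LYP-D3(BJ)/def2-SVP in the gas phase. On the height: the blind forecast of 80.0 kcal/mol for the barrier in electronic energy above the minimum at the reactant end of the path at B3LYP-D3(BJ)/def2-SVP in the gas phase came out 0.9 kcal/mol too low, which counts as a hit.

Past the top, check the same three distances again, and whom H8 now belongs to: at 75% of the stretch of the path in which the bonds change the electronic energy at B3LYP-D3(BJ)/def2-SVP in the gas phase is 70.2 kcal/mol above the minimum at the reactant end of the path, with C2-H8 at 1.11 Å (bond order 0.84), C8-H8 at 1.76 Å (0.12), C8-C2 at 2.61 Å (0.10).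

Do the bonds change one by one? For the carbon-carbon bond, C8-C2 is half changed at 39% of the stretch of the path in which the bonds change. For the two bonds to hydrogen, C8-H8 is half changed at 42% of that stretch, and C2-H8 is half changed at 43% of that stretch. On the sequence: the blind forecast that C8-C2 would change before C2-H8 along the path stays open: the calculation does not settle it. On the shape of the path: the forecast that the path would run in two stages does not hold: the path has a single stage.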